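Let us start with what the forecaster could see and what not. It had the two drawings, `Clc1ccccc1C1C=CC=C1` going to `Clc1ccccc1C1=CC=CC1`, the list of bonds that change, and the question; it had no energy, no length and no bond order from any calculation. We put the labelled reaction on the board: `Clc1ccccc1[C@H:8]1[CH:6]=[CH:4][CH:1]=[CH:2]1>>Clc1ccccc1[C:8]1=[CH:6][CH:4]=[CH:1][CH2:2]1`.

What do the drawings alone tell us? C8 is the saturated carbon of the five-membered ring. It carries H8 and the chlorophenyl group. Its ring neighbours are C6 and C2, and the two double bonds as drawn are C6-C4 and C1-C2. H8-C8 breaks and H8-C2 forms, so the hydrogen moves to the neighbouring ring atom. In the product the double bonds are drawn at C8-C6 and C4-C1, and C2 is now the saturated carbon. The aryl group stays on C8 throughout.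

Now the forecast. The forecaster pictured a hydrogen shift along the diene of the ring. It reasoned that the ring keeps the hydrogen close to both carbons, so the hydrogen should bridge them about evenly. The two partial bonds to H8 were expected to be alike in length, with the one to C8 a touch the shorter. On the energy, the forecaster reasoned from the shift in the ring without any substituent. It thought that the aryl group on C8 would begin to conjugate with the ring as C8 turns into a diene carbon, and that this should take something off the barrier. The chlorine was thought to be remote from the bonds that change, so its effect on the barrier should be slight. As the position of the saddle point, the forecaster guessed central.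

We turn to the calculation, geometry first. On its way in, the breaking bond starts as H8-C8 measuring 1.11 Å at the reactant end of the path. At the saddle point we find H8-C8 measuring 1.31 Å at the transition state. For this bond, the forecast of 1.40 Å for H8-C8 was 0.09 Å too long, which counts as a hit. The other contact of the hydrogen appears as H8-C2 measuring 1.32 Å. The forecast of 1.43 Å for H8-C2 was 0.11 Å too long, which counts as a hit. Once the shift is over, the optimised structure has H8-C2 measuring 1.10 Å at the product end of the path.

How far have the two bonds come at that point? A word on terms: by bond order is meant the Wiberg bond order in the IAO basis, by charge the IAO charge, at B3LYP-D3(BJ)/def2-SVP. The breaking bond is H8-C8 with a bond order of 0.44 at the transition state, the forming one H8-C2 with a bond order of 0.42. In terms of progress, H8-C8 has made 51% of its change in bond order, and H8-C2 has made 46% of its change in bond order. The carbon frame shows C8-C6 with a bond order of 1.31, C6-C4 with a bond order of 1.48 and C4-C1 with a bond order of 1.43, and the next ring bond is C1-C2 with a bond order of 1.39. The whole set of changes comes with a synchronicity of 0.95 at the transition state, and the path runs in one stage. On where the saddle point lies, the blind forecast that the transition state would be central holds: the saddle point is central.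

Last, how high is the climb? For the energies, the level is ωB97M-V/def2-TZVP//B3LYP-D3(BJ)/def2-SVP in the gas phase and the energies are given in electronic energy, unless something else is named; a barrier is counted from the reactant at its lowest located minimum. Across the two sides the calculation finds a -2.4 kcal/mol reaction energy in electronic energy between the separate, relaxed molecules of the two sides at ωB97M-V/def2-TZVP//B3LYP-D3(BJ)/def2-SVP in the gas phase. With the method varied, keeping the structures of the saddle point and of the minima on both sides as B3LYP-D3(BJ)/def2-SVP gave them, the barrier in electronic energy above the reactant at its lowest located minimum in the gas phase is 23.2 kcal/mol at B3LYP-D3(BJ)/def2-SVP, 20.5 kcal/mol at PBE0-D3(BJ)/def2-SVP, 21.5 kcal/mol at PBE0-D3(BJ)/def2-TZVP, 24.2 kcal/mol at ωB97X-D/def2-TZVP and 24.3 kcal/mol at ωB97M-V/def2-TZVP. Regarding that final value, the blind forecast of 23.5 kcal/mol for the barrier in electronic energy above the reactant at its lowest located minimum at ωB97M-V/def2-TZVP//B3LYP-D3(BJ)/def2-SVP in the gas phase was 0.8 kcal/mol too low, which counts as a hit.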